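In `N#Cc1ccc([C@@H:8]2[CH2:2][C:4](=O)[CH2:3]2)cc1>>N#Cc1ccc([CH:8]=[CH2:3])cc1.O=[C:4]=[CH2:2]`, the bonds that have to break are C2-C8 and C3-C4, and the bonds that gain order are C2-C4 and C8-C3. As drawn, from left to right, this step is a [2+2] cycloreversion of a cyclobutanone to a ketene and an alkene.

The reactant, `N#Cc1ccc([CH:8]2[CH2:2][C:4](=O)[CH2:3]2)cc1`, is built on a four-membered ring of carbon atoms, which runs from C8 to C2, from C2 to C4, from C4 to C3 and from C3 back to C8. C4 is the carbonyl carbon of the ring, and its oxygen stands outside the ring, joined to C4 alone by a double bond. C2 and C3 are methylene carbons, each bonded to C4 on one side and to C8 on the other. C8 carries one hydrogen and a benzene ring, and that benzene ring has a cyano group para to C8.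

All four bonds named above are bonds of the four-membered ring. C2-C8 and C3-C4 stand opposite each other in it; C2-C4 and C8-C3 are the other opposite pair. The cyano group and the benzene ring lie outside the reacting atoms, attached through C8, and no hydrogen changes its carbon.

With C2-C8 and C3-C4 broken, the ring is gone and one molecule has become two. C2-C4 is now a double bond in the ketene `[CH2:2]=[C:4]=O`, where C4 bears two double bonds, one to oxygen and one to C2, and C2 bears two hydrogens. C8-C3 is now a double bond in the alkene `[CH2:3]=[CH:8]c1ccc(C#N)cc1`, where C8 bears one hydrogen and the cyano-substituted benzene ring, and C3 is a methylene end.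

B3LYP-D3(BJ)/def2-SVP for energies, geometries and harmonic frequencies alike, an ideal gas at 298.15 K and 1 atm; in this class one molecule passes through the saddle point, and barriers count from the reactant at its lowest located minimum. The Gibbs free energy of activation is the electronic barrier plus the changes in zero-point energy and thermal enthalpy, plus the entropy term, which is minus the temperature times the change in entropy. 40.7 kcal/mol in electronic energy, 39.3 kcal/mol in free energy: a correction of -1.4 kcal/mol. In the 44 reactions counted for this class the median correction is -1.9 kcal/mol, four in five from -2.7 kcal/mol to -1.4 kcal/mol; here it lies at the upper end of that range. Taking 1.9 kcal/mol off the electronic barrier of each of these reactions gave the one in free energy to within 0.8 kcal/mol in at least four cases in five: the margin to keep. 40.7 kcal/mol less 1.9 kcal/mol leaves 38.8 kcal/mol; computed: 39.3 kcal/mol; the gap, 0.5 kcal/mol, lies inside the margin.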